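The forecaster thought at once of a ring contraction that would cost dearly. What it had before it was the five-membered ring `C[c:5]1[n:6][cH:3][cH:8][o:7]1`, with a methyl group on C5, and the product `C[C:5]([N:6]1[CH:3]=[CH:8]1)=[O:7]`, a three-membered ring of N6, C3 and C8 that carries an acetyl group on nitrogen. As drawn, C8-O7 breaks and C8-N6 forms, and C5-O7 rises to a double bond while C5-N6 drops to a single bond, so that C5 ends as the carbonyl carbon of the acetyl group.

The forecaster pictured C8 swinging across the ring from O7 to N6. It reasoned that the electrons left on O7 would fold in toward C5 to make the carbonyl group. The forecaster argued that the starting ring would be an unusually comfortable place to leave. It thought that the methyl group on C5 would do next to nothing to help O7 depart. The forecaster judged that the small product ring would be an uncomfortable place to arrive, and it thought that the acetyl group on nitrogen would ease this only slightly. The forecaster concluded that the step should be strongly uphill, so the transition state should lie late on the way to the product. At that point it expected the new bond from C8 to N6 to be already short and the old bond from C8 to O7 to be long. The forecaster reasoned that the barrier should approach the energy of the product itself, since the saddle point would nearly look like that product. On the height, it expected a very high value.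

Now to the calculation, geometry to begin with. The carbon that moves is C8, and the bond that holds it in the starting ring is the one to oxygen. The optimised structures have C8-O7 at 1.37 Å at the reactant end of the path and then C8-O7 at 2.52 Å at the transition state. On this distance, the forecast of 1.95 Å for C8-O7 is 0.57 Å shorter than the calculated value. The other contact of C8 is the one to nitrogen. At the saddle point the optimised structure shows C8-N6 at 2.07 Å, and once the ring has closed it shows C8-N6 at 1.51 Å at the product end of the path. The blind forecast of 1.75 Å for C8-N6 at the transition state is 0.32 Å shorter than the calculated value.

Lengths say where the atoms are; how much bonding remains between them is a separate question. A word on terms: by bond order is meant the Wiberg bond order in the IAO basis, by charge the IAO charge, at B3LYP-D3(BJ)/def2-SVP. For the bond to oxygen, the analysis finds a C8-O7 bond order of 0.13 at the transition state, and C8-O7 has made 90% of its change in bond order. For the bond to nitrogen it finds a C8-N6 bond order of 0.63, and C8-N6 has made 68% of its change in bond order. As to the sequence of the two, along the path C8-N6 lags behind C8-O7, and the path has a single stage. The carbonyl group is the next thing to ask about, and the computed structure has a C5-O7 bond order of 1.65 at the transition state beside a C5-N6 bond order of 1.25. The oxygen is where the electrons of the old bond go as drawn. The charges show O7 with a charge of -0.25 e at the reactant end of the path and O7 with a charge of -0.49 e at the transition state. Counted over both bonds, on average the two forming and breaking bonds stand at 79% of their change in bond order. Where that puts the saddle point along the path: the blind forecast that the transition state would be late holds: the saddle point is late.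

What remains is the energy. Here energies are given in electronic energy at ωB97M-V/def2-TZVP//B3LYP-D3(BJ)/def2-SVP in the gas phase, unless something else is named, and a barrier is counted from the minimum at the reactant end of the path. The product end comes with a reaction energy of 73.3 kcal/mol in electronic energy between the minima at the two ends of the path at ωB97M-V/def2-TZVP//B3LYP-D3(BJ)/def2-SVP in the gas phase. How high is the climb to the saddle point, and how does it depend on the method? On one and the same set of geometries, with the saddle point and the minima on both sides kept as optimised at B3LYP-D3(BJ)/def2-SVP, the barrier in electronic energy above the minimum at the reactant end of the path in the gas phase comes to 92.4 kcal/mol at B3LYP-D3(BJ)/def2-SVP, 97.2 kcal/mol at M06-2X/def2-TZVP and 95.4 kcal/mol at ωB97M-V/def2-TZVP. For the height of the climb, the blind forecast of 70.0 kcal/mol for the barrier in electronic energy above the minimum at the reactant end of the path at ωB97M-V/def2-TZVP//B3LYP-D3(BJ)/def2-SVP in the gas phase lies 25.4 kcal/mol under the calculated value. At this level the saddle point also lies further above the product in energy than the forecaster expected.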